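A cyclopropane ring carbon stands directly on the reacting sulfur in the step drawn as `C1CC(C2([S@H+:6][SiH2-:1])CC2)C1>>C1CC(C2([S:6][SiH3:1])CC2)C1`, and that ring carbon also bears a cyclobutyl group. The step drawn here, read from left to right, is a shift of a hydrogen from sulfur to silicon in the Lewis adduct of a silylene with a single thiol molecule, the second half of the insertion into the S-H bond, computed in the gas phase. In the reactant `[SiH2-:1][SH+:6]C1(C2CCC2)CC1`, S6 has three partners: the cyclopropane carbon, H6 and Si1. S6 carries a formal positive charge and Si1 a formal negative charge. Si1 has S6 as its only partner other than hydrogen, and it bears two hydrogens as drawn. The cyclopropane carbon on S6 bears no hydrogen. The Si1-H6 bond forms and the S6-H6 bond breaks, and H6 passes from S6 to Si1. In the product `[SiH3:1][S:6]C1(C2CCC2)CC1`, S6 has two partners, Si1 bears three hydrogens, and neither atom carries a formal charge. The zero of every barrier is the reactant at its lowest located minimum; the structures are the gas-phase ones throughout, and a solvent model is laid on them in single-point calculations; one level serves throughout, B3LYP-D3(BJ)/def2-SVP, and the energies are electronic. This step's barrier is 15.9 kcal/mol in the gas phase and 20.2 kcal/mol in a conductor-like polarizable continuum model of acetonitrile: the change of medium shifts the barrier by +4.3 kcal/mol. Among the steps counted for the class, 141 in all, the same change of medium shifts the barrier by +3.7 kcal/mol in the median, and by +2.8 kcal/mol to +4.6 kcal/mol in eight of ten; this step, itself counted, lies within that span. When a further step of the class is taken up, the barrier in the conductor-like model of acetonitrile is estimated as the one in the gas phase plus 3.7 kcal/mol; the margin that goes with the estimate is 0.9 kcal/mol, the farthest that the span runs from its median; the margin speaks of the shift alone and leaves open whether the continuum model is right. On the present step 15.9 kcal/mol plus 3.7 kcal/mol comes out at 19.6 kcal/mol; the calculation in the conductor-like model of acetonitrile gives 20.2 kcal/mol, so that 0.6 kcal/mol lies between the two, inside the margin; without the 3.7 kcal/mol of the rule the gap is 4.3 kcal/mol.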